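Here is the problem as it is set. Take the step `C[N:3]1[C:4](C)=[C:6](N)[CH:9]1O>>C/[N:3]=[C:4](C)\[C:6](N)=[CH:9]/O`, in which a ring of four atoms opens to a chain. How high is the barrier, and where does the transition state stand between the two sides? For the convention of the answer, energies are given in electronic energy at B3LYP-D3/TZVP in the gas phase, unless something else is named, and a barrier is counted from the reactant as the data set optimised it on its own. Bond orders and charges are ours, at B3LYP-D3(BJ)/def2-SVP on the geometries of the RGD1 data set; the energies are that set's own, at B3LYP-D3/TZVP; the set assigned the saddle point to this reaction with a trained classifier, and it reports no path followed from it at a DFT level. The data set lists this step in the opposite direction: the side told here as the reactant is the one that it lists as the product, and the barrier told here is counted from the data set's own energies of the saddle point and of that side.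

Now the solution, and you begin with the drawings alone. What is in the ring? Four atoms: N3, C4, C6 and C9. N3 bears a methyl group, C4 bears another methyl group, C6 bears the amino group, and C9 bears the hydroxyl group and one hydrogen. Which bonds change? C9-N3 breaks, and that is the only bond that is lost. C6-C4 drops to a single bond. C4-N3 rises to a double bond, and C6-C9 rises to a double bond. No new bond is made, so the product is one open chain with two double bonds next to each other. The four reacting atoms are the ring itself, so the transition state is a ring of four atoms.

What would you guess from that much? The forecaster reasoned that this is a ring opening of four electrons in one act, the nitrogen relative of a carbon ring of the same size opening to a diene. It expected the barrier to lie under the strength of an ordinary carbon-nitrogen single bond. The forecaster argued that a lone pair of the hydroxyl oxygen could feed into the p orbital developing on C9. It thought that the amino group and the two methyl groups would help the shifting double bonds as well. Negative charge was expected to drift toward nitrogen, and the forecaster concluded that this polar character should bring the barrier under that of the all-carbon ring. For the breaking bond, the forecaster pictured a strong stretch short of full rupture, and it reasoned that a polar, assisted transition state should come late in the stretching.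

How high is the climb, then? The calculation gives a barrier of 42.9 kcal/mol in electronic energy at B3LYP-D3/TZVP in the gas phase (above the reactant as the data set optimised it on its own). On the barrier: the blind forecast of 24.0 kcal/mol for the barrier in electronic energy at B3LYP-D3/TZVP in the gas phase (above the reactant as the data set optimised it on its own) lies 18.9 kcal/mol under the calculated value. And what does the opening yield? The calculation gives a reaction energy of -11.0 kcal/mol in electronic energy at B3LYP-D3/TZVP in the gas phase (between the molecules of the two sides, each as the data set optimised it on its own). For the way back, the closing of the ring, it gives a 53.9 kcal/mol reverse barrier in electronic energy at B3LYP-D3/TZVP in the gas phase (above the product as the data set optimised it on its own).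

Next you ask about the one bond that is lost. The saddle point shows C9-N3 at 2.25 Å at the transition state. On that distance: the forecast of 2.05 Å for C9-N3 is 0.20 Å shorter than the calculated value.

A length alone does not tell you what is left of a bond, so you turn to bond orders and charges; charges are IAO charges and bond orders are Wiberg bond orders in the IAO basis, at B3LYP-D3(BJ)/def2-SVP on the data set's geometries. The calculation finds C9-N3 with a bond order of 0.48 at the transition state, and C9-N3 has made 52% of its change in bond order. What of the other three ring bonds? It finds C6-C9 with a bond order of 1.17, C6-C4 with a bond order of 1.50 and C4-N3 with a bond order of 1.27. And the charge on the two atoms that part? The calculation puts 0.10 e on C9 and -0.37 e on N3. On the position of the saddle point: the transition state is central.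

The answer: a barrier of 42.9 kcal/mol in electronic energy at B3LYP-D3/TZVP in the gas phase (above the reactant as the data set optimised it on its own); a central transition state.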